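Read off the drawing first, here for the oxazol-2-yl member: `c1coc([CH2:6][OH:5])n1.COC[C:8](C)=[O:2]>>c1coc([CH:6]=[O:5])n1.COC[C@@H:8](C)[OH:2]`. The alcohol is `[OH:5][CH2:6]c1ncco1`, where C6 carries O5, H6 and the oxazol-2-yl ring. The ketone is `COC[C:8](C)=[O:2]`, where C8 is double-bonded to O2 and bears a methyl group and a methoxymethyl group. The other member starts from `[OH:5][CH2:6]c1cc(F)cc(F)c1`, with a 3,5-difluorophenyl ring on C6 and the same ketone. In both, H6-C8 and H5-O2 form while H6-C6 and O5-H5 break. C6-O5 gains double-bond character and C8-O2 drops to a single bond. The one change therefore sits directly on a reacting atom: C6, the carbon that gives up H6.

The forecaster reasoned that C6 would take on partial positive charge with H6 departing as hydride. It reasoned that the difluorophenyl ring could still pass electron density toward C6 by conjugation. The forecaster judged the oxazole carbon between nitrogen and oxygen to be strongly electron-deficient, and it thought that this carbon would destabilise the cationic character at C6. It also expected H5 to rest against the ring nitrogen in the oxazole alcohol, and that contact would have to be given up on the way to O2. The forecaster concluded that the difluorophenyl alcohol should have the lower barrier, and it expected the gap to stay limited since both rings would withdraw electrons overall.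

The setting, unless another is named: electronic energy, ωB97M-V/def2-TZVP//B3LYP-D3(BJ)/def2-SVP, the gas phase, with a barrier measured from the separated molecules. The blind forecast that the 3,5-difluorophenyl member would have the lower barrier holds: the barrier in electronic energy above the separated molecules at ωB97M-V/def2-TZVP//B3LYP-D3(BJ)/def2-SVP in the gas phase for the oxazol-2-yl member, 30.9 kcal/mol, is higher than that for the 3,5-difluorophenyl member, 25.5 kcal/mol. On the size of the gap, the blind forecast of 2.5 kcal/mol for the gap by which the 3,5-difluorophenyl member would lie below the other, both barriers taken in electronic energy above the separated molecules at ωB97M-V/def2-TZVP//B3LYP-D3(BJ)/def2-SVP in the gas phase, came out 2.9 kcal/mol too small. In the calculation, with only the ring on C6 swapped, the barrier in electronic energy above the separated molecules at ωB97M-V/def2-TZVP//B3LYP-D3(BJ)/def2-SVP in the gas phase of the oxazol-2-yl member lies 5.4 kcal/mol above that of the 3,5-difluorophenyl member.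

Now the transition states. Bond orders are Wiberg bond orders in the IAO basis and charges are IAO charges, at B3LYP-D3(BJ)/def2-SVP. There are four bonds to follow: H6-C6 and O5-H5 on the alcohol side, H6-C8 and H5-O2 on the ketone side. How far has each one come in each member? H6-C8, H5-O2, H6-C6 and O5-H5 are about equally far along at the transition state of the oxazol-2-yl member, and H6-C8, H5-O2, H6-C6 and O5-H5 are about equally far along at the transition state of the 3,5-difluorophenyl member. The transition state is central in both members. Set side by side at the saddle point, the two members are about the same in the mean share of their change in bond order that the four forming and breaking bonds have made, the charge on H6, the charge on C6, the charge on O5, the charge on H5, the charge on C8, the charge on O2 and the synchronicity, all at the transition state.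

The step ends in the aldehydes `O=Cc1ncco1` and `O=Cc1cc(F)cc(F)c1`, and the ketone becomes a secondary alcohol. For the energy of that end point, the reaction energy in electronic energy between the separate, relaxed molecules of the two sides at ωB97M-V/def2-TZVP//B3LYP-D3(BJ)/def2-SVP in the gas phase for the 3,5-difluorophenyl member, -1.0 kcal/mol, is lower than that for the oxazol-2-yl member, 3.6 kcal/mol.

One last pair of barriers: the barrier in electronic energy above the separated molecules at B3LYP-D3(BJ)/def2-SVP in the gas phase for the oxazol-2-yl member, 20.0 kcal/mol, is higher than that for the 3,5-difluorophenyl member, 15.5 kcal/mol.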